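`C[N:9]([NH2:8])[C:1](C)(N)[NH2:4]`

At the saddle point the reacting atoms form a ring of six: C1, N4, H4, H8, N8 and N9. The starting molecule, `C[N:9]([NH2:8])[C:1](C)(N)[NH2:4]`, already holds five of the six links of that ring as bonds. C1 carries a methyl group, an amino group that takes no part, the amino nitrogen N4 with its hydrogen H4, and the hydrazine nitrogen N9. N9 bears a methyl group and is joined to N8, which holds H8. The one link absent in the reactant is that between the two hydrogens.

Reading the drawn structures forward, three bonds must go and one must come. N4-H4 breaks, N8-H8 breaks, and C1-N9 breaks, so the molecule falls into fragments. H8-H4 forms, and the two hydrogens leave as `[H][H]`. What remains on the carbon side is `[H]/[N:4]=[C:1](\C)N`, in which C1-N4 rises to a double bond. What remains on the hydrazine side is `[H]/[N:8]=[N:9]\C`, in which N9-N8 rises to a double bond.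

How high is the saddle point of such a fragmentation, and how much does the answer depend on the level at which the energy is evaluated? A convention is needed at this point: barriers are counted from the minimum at the reactant end of the path; unless something else is named they are given in electronic energy, in the gas phase, at B3LYP-D3(BJ)/def2-SVP. The saddle point and the minima on both sides were optimised at that level, and every other level enters as a single point on those geometries.

For the geometry's own level the calculation gives a barrier of 62.6 kcal/mol in electronic energy above the minimum at the reactant end of the path at B3LYP-D3(BJ)/def2-SVP in the gas phase. The products are reached with a reaction energy in electronic energy between the minima at the two ends of the path at B3LYP-D3(BJ)/def2-SVP in the gas phase that comes to 30.8 kcal/mol.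

The next level in order is the same one with its dispersion term removed, for which the calculation gives a barrier of 63.5 kcal/mol in electronic energy above the minimum at the reactant end of the path at B3LYP/def2-SVP//B3LYP-D3(BJ)/def2-SVP in the gas phase. As to the shift, in electronic energy in the gas phase, the change from B3LYP-D3(BJ)/def2-SVP to B3LYP/def2-SVP//B3LYP-D3(BJ)/def2-SVP moves the barrier, counted from the minimum at the reactant end of the path, by 0.9 kcal/mol, which counts as about the same.

Two levels remain. For the first of them the calculation gives a barrier of 75.7 kcal/mol in electronic energy above the minimum at the reactant end of the path at M06-2X/def2-TZVP//B3LYP-D3(BJ)/def2-SVP in the gas phase. Set against the starting value, in electronic energy in the gas phase, the change from B3LYP-D3(BJ)/def2-SVP to M06-2X/def2-TZVP//B3LYP-D3(BJ)/def2-SVP raises the barrier, counted from the minimum at the reactant end of the path, by 13.1 kcal/mol. The calculation gives for the remaining level a barrier of 74.9 kcal/mol in electronic energy above the minimum at the reactant end of the path at ωB97M-V/def2-TZVP//B3LYP-D3(BJ)/def2-SVP in the gas phase. For this case, in electronic energy in the gas phase, the change from B3LYP-D3(BJ)/def2-SVP to ωB97M-V/def2-TZVP//B3LYP-D3(BJ)/def2-SVP raises the barrier, counted from the minimum at the reactant end of the path, by 12.4 kcal/mol.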